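`COC[C:9]1=[CH:4][C@H:3]2O[C@@H:8]1[CH:6]=[CH:5]2`

Start with what sits on the reacting atoms. C9 carries a methoxymethyl side chain and is double-bonded to C4, which carries a single hydrogen. That alkene therefore has one substituted end and one bare end. C3 and C8 are the two bridgeheads. Each holds one hydrogen, each is bonded to the bridging oxygen, and each is tied to one carbon of that alkene, C3 to C4 and C8 to C9. The second alkene runs between C5 and C6, with C5 on C3 and C6 on C8, and it carries only hydrogens. The skeleton is a six-membered carbon ring spanned by a one-atom oxygen bridge.

Drawn out, the step is `COC[C:9]1=[CH:4][C@H:3]2O[C@@H:8]1[CH:6]=[CH:5]2>>COC[C:9]#[CH:4].o1[cH:3][cH:5][cH:6][cH:8]1`.

As drawn, from left to right, this step is a retro-Diels-Alder loss of an alkyne from a 7-oxanorbornadiene to a furan.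

Now read the two sides of the arrow against each other. C3-C4 and C8-C9 break, and those two are all that break. Nothing new is joined between atoms that stood apart. C4 and C9 leave as the alkyne, with the side chain still on C9 and the hydrogen still on C4. C3, C5, C6 and C8 stay with the oxygen and make up the five-membered furan ring. The bonds from the oxygen to C3 and C8 are there on both sides. Written with its double bonds next to the oxygen, the furan has C3-C5 and C6-C8 as double bonds and C5-C6 as a single bond, while C9-C4 goes from double to triple. One neutral molecule goes in and two neutral molecules come out.

That leaves several things open. How high is the barrier to this break-up? Where on the path does the transition state lie? Do the two breaking bonds go together or one after the other? And where do the two separate molecules stand in energy against the bicycle?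

What follows is electronic energy at B3LYP-D3(BJ)/def2-SVP in the gas phase wherever nothing else is named, with each barrier counted from the minimum at the reactant end of the path. Throughout, bond orders are Wiberg bond orders in the IAO basis.

What to look at along the path is the pair of bonds at the bridgeheads, C3-C4 and C8-C9. 25% into the stretch of the path in which the bonds change, the electronic energy at B3LYP-D3(BJ)/def2-SVP in the gas phase stands at 24.1 kcal/mol above the minimum at the reactant end of the path; C3-C4 is 1.83 Å long (bond order 0.76), C8-C9 is 1.93 Å long (0.70).

Next comes the top of the path. The transition state comes at 50% of the stretch of the path in which the bonds change. The step faces a barrier in electronic energy above the minimum at the reactant end of the path at B3LYP-D3(BJ)/def2-SVP in the gas phase that comes to 34.7 kcal/mol, and next to that comes a barrier in electronic energy above the minimum at the reactant end of the path at ωB97M-V/def2-TZVP//B3LYP-D3(BJ)/def2-SVP in the gas phase that comes to 39.9 kcal/mol. Judged by how far the bond changes have come, the transition state is central. As for the profile, the path has a single stage.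

Now the pair of breaking bonds, each taken on its own, to settle the question of their order. C3-C4 is half changed at 46% of the stretch of the path in which the bonds change, and C8-C9 is half changed at 42% of that stretch.

Then look at the same two bonds once more, at the other limit of that stretch, where the alkyne carbons and the ring atoms are the thing to watch. 100% into the stretch of the path in which the bonds change, the electronic energy at B3LYP-D3(BJ)/def2-SVP in the gas phase stands at 19.5 kcal/mol above the minimum at the reactant end of the path; C3-C4 is 2.62 Å long (bond order 0.05), C8-C9 is 2.66 Å long (0.05). At 100% of that stretch the path is not yet at its end: the energy there lies 10.7 kcal/mol above the minimum at the product end of the path. The whole step carries a reaction energy of 8.8 kcal/mol in electronic energy between the minima at the two ends of the path at B3LYP-D3(BJ)/def2-SVP in the gas phase.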